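We start with what sits on the reacting atoms in `[CH3:3][OH:9].C[C@@H](c1ccccc1Cl)[CH:7]=[O:6]>>[CH2:3]=[O:9].C[C@@H](c1ccccc1Cl)[CH2:7][OH:6]`. On the left, C3 carries H3 and O9, and O9 carries H9, so the small alcohol offers one hydrogen on carbon and one on oxygen. C7 is an aldehyde carbon, double-bonded to O6, and its neighbouring carbon carries a methyl group and a benzene ring with a chlorine ortho to the point of attachment. The step drawn here, read from left to right, is an uncatalysed transfer of two hydrogens from an alcohol to a carbonyl group. Two bonds form, H3-C7 and H9-O6, and two break, H3-C3 and O9-H9. C3-O9 rises to a double bond and C7-O6 drops to a single bond.

From these structures alone, what should happen? The forecaster reasoned that the two hydrogen motions would be coupled through a single cyclic transition state. The forecaster reasoned that no ion pair or radical pair could survive, so the path should run in one stage. The forecaster thought that O6 would pull H9 across readily. The forecaster expected the shift of H3 from C3 to C7 to be the costly motion, since it would break a strong carbon-hydrogen bond. The forecaster concluded that H9-O6 would change before H3-C3. The forecaster judged that strong coupling of the two shifts would place the transition state in a central position. The forecaster reasoned that H3 would have to pass between two carbons with no Lewis acid to polarise the carbonyl, and that this motion would fix the height of the barrier.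

Now to the calculation. Energies are given in electronic energy at B3LYP-D3(BJ)/def2-SVP in the gas phase, unless something else is named, and a barrier is counted from the complex of the two partners. Bond orders are Wiberg bond orders in the IAO basis and charges are IAO charges.

We put a finger on H3 and H9, and at 6% of the stretch of the path in which the bonds change the electronic energy at B3LYP-D3(BJ)/def2-SVP in the gas phase is 11.4 kcal/mol above the complex of the two partners, with H3-C7 at 1.89 Å (bond order 0.06), H9-O6 at 1.62 Å (0.11), H3-C3 at 1.11 Å (0.89), O9-H9 at 0.98 Å (0.77).

How many stages does the path have? The blind forecast that the path would run in one stage holds: the path has a single stage.

Where does the transition state lie? The transition state comes at 51% of the stretch of the path in which the bonds change. The blind forecast that the transition state would be central holds: the four forming and breaking bonds have made 51% of their change in bond order at the transition state, on average: by that measure (under 40% early, over 60% late) it is central; where it lies on the way, in per cent of the stretch, is another measure.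

Do the four bonds change together or one after the other? At the transition state, H3-C7, H9-O6, H3-C3 and O9-H9 are about equally far along. On the board we mark H9-O6 and H3-C3: H9-O6 is half changed at 50% of the stretch of the path in which the bonds change, and H3-C3 is half changed at 50% of that stretch. As for the sequence, the blind forecast that H9-O6 would change before H3-C3 along the path stays open: the calculation does not settle it.

How high is the saddle point? We write down a barrier of 35.6 kcal/mol in electronic energy above the complex of the two partners at ωB97M-V/def2-TZVP//B3LYP-D3(BJ)/def2-SVP in the gas phase. Beside it goes a barrier of 30.0 kcal/mol in electronic energy above the complex of the two partners at B3LYP-D3(BJ)/def2-SVP in the gas phase. The blind forecast of 33.0 kcal/mol for the barrier in electronic energy above the complex of the two partners at B3LYP-D3(BJ)/def2-SVP in the gas phase was 3.0 kcal/mol too high.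

Over the top we return to H3-C3 and O9-H9, and at 94% of the stretch of the path in which the bonds change the electronic energy at B3LYP-D3(BJ)/def2-SVP in the gas phase is 13.3 kcal/mol above the complex of the two partners, with H3-C7 at 1.11 Å (bond order 0.87), H9-O6 at 0.98 Å (0.76), H3-C3 at 1.85 Å (0.07), O9-H9 at 1.63 Å (0.11). At 94% of that stretch the path is not yet at its end: the energy there lies 11.4 kcal/mol above the minimum at the product end of the path. The calculation gives a 1.9 kcal/mol reaction energy in electronic energy between the minima at the two ends of the path at B3LYP-D3(BJ)/def2-SVP in the gas phase.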